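Notes to self, reading the drawing: `FC(F)(F)[c:4]1nc[cH:6][n:9][n:1]1.CC(=O)C(C)(C)[C:5]#[CH:7]>>CC(=O)C(C)(C)[c:5]1[c:4](C(F)(F)F)nc[cH:6][cH:7]1.[N:9]#[N:1]`. C4 bears the trifluoromethyl group and is bonded to N1 on one side and to an unlabelled ring nitrogen on the other. C6 bears a hydrogen and is bonded to N9. C7 is the terminal alkyne carbon with its hydrogen, and C5 bears a carbon that holds two methyl groups and an acetyl group.

The step drawn here, read from left to right, is a Diels-Alder reaction of a triazine or pyridazine with an alkyne in which dinitrogen leaves in the same kinetic step. From the saddle point the path followed at this level leads down to the aromatic ring and dinitrogen and passes the bicyclic adduct's geometry without stopping at a minimum.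

The ring partner is `FC(F)(F)[c:4]1nc[cH:6][n:9][n:1]1`, a triazine. Its ring is six-membered, with three nitrogens and three carbons. N1 and N9 are bonded to each other, and C4 and C6 stand across the ring from each other. The other reactant, `[CH:7]#[C:5]C(C)(C)C(C)=O`, is a ketone and a terminal alkyne in one molecule, and C5-C7 is its triple bond.

On the product side stand `CC(=O)C(C)(C)[c:5]1[cH:7][cH:6]cn[c:4]1C(F)(F)F` and `[N:9]#[N:1]`. The larger molecule is a pyridine, with a six-membered ring that holds one nitrogen. Going round that ring, the atoms are C5, C4, the ring nitrogen, the unlabelled carbon, C6 and C7. The small molecule is dinitrogen, made of N1 and N9, and N1-N9 is drawn there as a triple bond. Two bonds form: C4-C5 and C6-C7. They put both alkyne carbons into the ring in place of N1 and N9, and C5-C7 is drawn as a ring bond of the pyridine. Two bonds break: C4-N1 and N9-C6, the links that held the nitrogen pair in the triazine.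

Electronic energies in the gas phase are used throughout; reaction energies are differences between the separate, relaxed molecules of the two sides; one set of geometries, optimised at B3LYP-D3(BJ)/def2-SVP, serves both levels. The reaction energy of this step is -98.0 kcal/mol at B3LYP-D3(BJ)/def2-SVP, -98.4 kcal/mol at ωB97M-V/def2-TZVP, a shift of -0.4 kcal/mol. Over 296 counted steps of this class, the shift has a median of -1.8 kcal/mol, eight of ten from -2.9 kcal/mol to -1.0 kcal/mol; this step, not one of those counted, lies over that span. Given a further step of the class, its reaction energy at B3LYP-D3(BJ)/def2-SVP less 1.8 kcal/mol stands for the one at ωB97M-V/def2-TZVP, usually to within 1.1 kcal/mol, as far as that span reaches from the median; what the margin covers is the shift's spread among the counted steps, not the error of either level; 1.1 kcal/mol of margin on a median of 1.8 kcal/mol is more than half: what carries to a further step is the direction of the shift more than its size. On this step: -98.0 kcal/mol less 1.8 kcal/mol gives -99.8 kcal/mol, against -98.4 kcal/mol at ωB97M-V/def2-TZVP; the two values lie 1.4 kcal/mol apart, outside the margin; if the 1.8 kcal/mol is left out, the gap comes to 0.4 kcal/mol, which is less: this step fares better without the rule.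

How often such an estimate holds was counted on some computed cases of the class; for further cases it may hold less often.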